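Groups at the reacting atoms, straight from the drawing: `C/[N+:5]([CH2-:3])=[CH:1]/C.CS[C:9]#[C:4]C>>CS[C:9]1=[C:4](C)[CH2:3][N:5](C)[C@@H:1]1C`. As drawn, from left to right, this step is a 1,3-dipolar cycloaddition of an azomethine ylide to an alkyne. On the left, the azomethine ylide has N5 in the middle, with a formal plus charge and a methyl group of its own. One neighbour of N5, C3, is a methylene end with a formal minus charge. The other neighbour, C1, carries one hydrogen and a methyl group and is double-bonded to N5. The alkyne has its triple bond between C9 and C4: C9 carries a sulfur atom with a methyl group on it, and C4 carries a methyl group. On the right stands one neutral molecule with a ring of five atoms, running C1, C9, C4, C3, N5. Two bonds are new: C1-C9 joins the methyl-bearing ylide carbon to the sulfur-bearing alkyne carbon, and C3-C4 joins the methylene end to the methyl-bearing alkyne carbon. Nothing is drawn as broken outright. C1-N5 drops to a single bond, and C9-C4 is drawn double in the ring. C1 is a stereocentre on this side, drawn with one configuration and bearing hydrogen, a methyl group, N5 and C9. Reaction energies are differences between the separate, relaxed molecules of the two sides; only the level of the energy changes: the geometries are those of B3LYP-D3(BJ)/def2-SVP; electronic energies in the gas phase are used throughout. The reaction energy of this step is -83.8 kcal/mol at B3LYP-D3(BJ)/def2-SVP, -75.4 kcal/mol at B3LYP-D3(BJ)/def2-TZVP; that is a shift of +8.4 kcal/mol. For this class (482 counted steps), the median shift is +7.2 kcal/mol and eight of ten fall between +5.8 kcal/mol and +8.2 kcal/mol; this step is among those counted and lies over that span. For a further step in this class, the reaction energy at B3LYP-D3(BJ)/def2-TZVP is estimated as the one at B3LYP-D3(BJ)/def2-SVP plus 7.2 kcal/mol, give or take 1.4 kcal/mol, that span's farthest reach from its median; the margin tells how well the one level can stand in for the other in this class, not how accurate either is. Applied to this step, the rule turns -83.8 kcal/mol into -76.6 kcal/mol (plus 7.2 kcal/mol); the calculation at B3LYP-D3(BJ)/def2-TZVP has -75.4 kcal/mol; 1.2 kcal/mol apart, inside the margin; a step beyond the span's end nearer the median can still lie inside the margin, which is the span's longer side.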